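Which groups sit on the reacting atoms? The ylide `C/[N+:5]([CH2-:1])=[CH:2]/C` carries a methyl group on N5 and a methyl group on C2, and C1 is a methylene end. In the hydroxymethyl member its partner is the alkyne `C[C:3]#[C:4]CO`, with a methyl group on C3 and a hydroxymethyl group on C4. In the methoxy member the partner is the alkyne `CO[C:4]#[C:3]C`, again with a methyl group on C3, and with a methoxy group on C4.

What happens to these atoms? The reaction of the hydroxymethyl member is drawn as `C/[N+:5]([CH2-:1])=[CH:2]/C.C[C:3]#[C:4]CO>>C[N:5]1[CH2:1][C:3](C)=[C:4](CO)[C@@H:2]1C`. In both members two bonds form, C1-C3 and C2-C4, and a ring of five atoms closes. The group that varies stands on C4, an atom that gains a new bond. In the hydroxymethyl member a saturated carbon stands between the oxygen and C4. In the methoxy member the oxygen is bonded to C4 directly.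

What should this change do to the barrier? The forecaster reasoned that the ylide would donate into the empty orbital of the alkyne, so that anything raising that orbital would slow the reaction. It thought the saturated carbon would insulate the hydroxymethyl group from the triple bond. The forecaster argued that the oxygen lone pair of the methoxy group would push electrons into the triple bond and would raise the empty orbital. The forecaster concluded that the hydroxymethyl member would have the lower barrier and that the methoxy member would stand above it by a clear gap.

Unless something else is named, barriers are counted from the separated molecules and given in electronic energy, in the gas phase, at ωB97M-V/def2-TZVP//B3LYP-D3(BJ)/def2-SVP. The blind forecast that the hydroxymethyl member would have the lower barrier holds: the barrier in electronic energy above the separated molecules at ωB97M-V/def2-TZVP//B3LYP-D3(BJ)/def2-SVP in the gas phase for the methoxy member, 3.1 kcal/mol, is higher than that for the hydroxymethyl member, 1.9 kcal/mol. On the size of the gap, the blind forecast of 2.5 kcal/mol for the gap by which the hydroxymethyl member would lie below the other, both barriers taken in electronic energy above the separated molecules at ωB97M-V/def2-TZVP//B3LYP-D3(BJ)/def2-SVP in the gas phase, came out 1.3 kcal/mol too large, which counts as a hit. From one member to the other, the barrier in electronic energy above the separated molecules at ωB97M-V/def2-TZVP//B3LYP-D3(BJ)/def2-SVP in the gas phase of the methoxy member lies 1.2 kcal/mol above that of the hydroxymethyl member.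

What do the two transition states look like? By bond order is meant the Wiberg bond order in the IAO basis, by charge the IAO charge, at B3LYP-D3(BJ)/def2-SVP. The group stands on C4. The bond to ask about next is C2-C4, and C2-C4 at the transition state of the hydroxymethyl member, 2.49 Å, is longer than that bond at the transition state of the methoxy member, 2.37 Å. Its partner is C1-C3, and C1-C3 at the transition state of the methoxy member, 2.71 Å, is longer than that bond at the transition state of the hydroxymethyl member, 2.45 Å.

How do the two new bonds compare inside each member? In the hydroxymethyl member, C1-C3 at the transition state of the hydroxymethyl member, 2.45 Å, is shorter than C2-C4, 2.49 Å, and at the transition state of the hydroxymethyl member, C1-C3 and C2-C4 are about equally far along. In the methoxy member, C2-C4 at the transition state of the methoxy member, 2.37 Å, is shorter than C1-C3, 2.71 Å. As for the position on the path, the transition state is early in both members.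

Where does the step end? Both products hold the new ring, and the reaction energy in electronic energy between the separate, relaxed molecules of the two sides at ωB97M-V/def2-TZVP//B3LYP-D3(BJ)/def2-SVP in the gas phase for the hydroxymethyl member, -85.1 kcal/mol, is higher than that for the methoxy member, -92.0 kcal/mol.

What do the charges show at the transition state? On the ylide side, the two members are about the same in the charge on C2 and the charge on C1, all at the transition state. On the alkyne side, the charge on C4 at the transition state of the methoxy member, 0.07 e, is more positive than that at the transition state of the hydroxymethyl member, -0.13 e. At the neighbouring atom, the charge on C3 at the transition state of the methoxy member, -0.18 e, is more negative than that at the transition state of the hydroxymethyl member, -0.08 e.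

Does the charge on C3 at the transition state go along with the barrier here?

In this pair the lower barrier in electronic energy above the separated molecules at ωB97M-V/def2-TZVP//B3LYP-D3(BJ)/def2-SVP in the gas phase goes with the less negative charge on C3 at the transition state.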